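Notes to self. Start with what sits on the reacting atoms as drawn: on one side a carbon with a methyl group and a cyano group, on the other a nitrogen with a trifluoromethyl group and a carbon with two hydrogens. The step as drawn: `C[C:2](C#N)=[N+:9]=[N-:8].FC(F)(F)[N:4]=[CH2:7]>>C[C@:2]1(C#N)[N:9]=[N:8][N:4](C(F)(F)F)[CH2:7]1`. The step drawn here, read from left to right, is a 1,3-dipolar cycloaddition of a diazo compound to an imine.

The diazo compound, `C[C:2](C#N)=[N+:9]=[N-:8]`, has a chain of three reacting atoms: C2, then N9, then N8. C2 holds the methyl and cyano groups and bears no hydrogen. N9 is the middle atom, with the formal plus charge, and N8 is the end atom, with the formal minus charge. Neither nitrogen carries any other group.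

The imine, `[CH2:7]=[N:4]C(F)(F)F`, has two reacting atoms, joined by the double bond C7-N4. C7 is a methylene end. N4 bears the trifluoromethyl group and no hydrogen, and the three fluorines stand on the carbon attached to N4.

Two bonds form: C2-C7, a new carbon-carbon bond, and N8-N4, a new nitrogen-nitrogen bond. Each end of the diazo chain takes one end of the imine. C2-N9 drops to a single bond, and C7-N4 drops to a single bond. N9-N8 is drawn double on both sides of the arrow. The methyl, cyano and trifluoromethyl groups stay attached where they were.

The product, `C[C@@:2]1(C#N)[CH2:7][N:4](C(F)(F)F)[N:8]=[N:9]1`, has a new ring of five atoms and no formal charges. In it C2 is a stereocentre bearing the methyl and cyano groups, and N4 keeps the trifluoromethyl group.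

Barriers from the separated molecules, in electronic energy, in the gas phase, on geometries optimised at B3LYP-D3(BJ)/def2-SVP. 10.1 kcal/mol at B3LYP-D3(BJ)/def2-SVP, 12.9 kcal/mol at B3LYP-D3(BJ)/def2-TZVP: this step's barrier moves by +2.8 kcal/mol between the two. For that change the class's median is +3.2 kcal/mol over 46 steps computed alike; eight of ten lie between +2.3 kcal/mol and +4.9 kcal/mol; this step lies inside that span. Add the class's median to a barrier at B3LYP-D3(BJ)/def2-SVP: in eight of ten or more of these steps the sum lay within 1.7 kcal/mol of the barrier at B3LYP-D3(BJ)/def2-TZVP; on a next step of the class allow for as much. For this step too the sum came within the allowance: 13.3 kcal/mol, 0.4 kcal/mol from its barrier at B3LYP-D3(BJ)/def2-TZVP; without the median added the miss is 2.8 kcal/mol; this step is itself among the 46 steps counted.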